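`C[C@@:8]12[N:1]=[N:9][C@@H:6](C(c3cccs3)=[CH:2]1)[N:3]=[N:7]2`

Reading the drawing first: C8 carries a methyl group and C6 a lone hydrogen. The ring carbon next to C6 carries a thienyl group, joined through the thiophene carbon beside sulfur, and C2, next to C8, carries a hydrogen. The reaction as drawn: `C[C@@:8]12[N:1]=[N:9][C@@H:6](C(c3cccs3)=[CH:2]1)[N:3]=[N:7]2>>C[c:8]1[n:1][n:9][cH:6]c(-c2cccs2)[cH:2]1.[N:3]#[N:7]`. As drawn, from left to right, this step is a retro-Diels-Alder loss of dinitrogen from the bicyclic adduct of an azine and an alkyne. In the reactant, C8 and C6 are the two bridgeheads, and three two-atom bridges link them. The first bridge is N1 and N9, double-bonded to each other. The second is C2 and the thienyl-bearing carbon, also double-bonded. The third is N3 and N7, double-bonded as well. Each pair of bridges closes a six-membered ring. N7 is bonded to C8, and N3 is bonded to C6. C8-N7 breaks and N3-C6 breaks, which frees the third bridge as dinitrogen, where N7-N3 is drawn as a triple bond and each of the two nitrogens bears nothing but the other. New in the organic product is a single six-membered ring, a pyridazine, made up of C8, N1, N9, C6, the thienyl-bearing carbon and C2. C8 now has three neighbours, the methyl carbon, N1 and C2, and C6 has three as well, its hydrogen, N9 and the thienyl-bearing carbon. The class here is one where one molecule passes through the saddle point; the barriers stand above the reactant at its lowest located minimum, and B3LYP-D3(BJ)/def2-SVP supplied energies, geometries and harmonic frequencies, for an ideal gas at 298.15 K and 1 atm. From electronic to Gibbs free energy a barrier adds three changes: zero-point energy, thermal enthalpy, and entropy times minus the temperature. A correction of -0.7 kcal/mol leads from this step's barrier of 1.1 kcal/mol in electronic energy to 0.4 kcal/mol in free energy. 53 steps counted for the class: a median correction of -0.8 kcal/mol, four in five between -1.0 kcal/mol and -0.7 kcal/mol; this step's correction lies at the upper end of that range. Take 0.8 kcal/mol off a further step's electronic barrier to estimate its barrier in free energy; of the class's counted steps at least four in five lay within the margin, 0.2 kcal/mol. What the median correction gives here, 0.3 kcal/mol, misses the computed 0.4 kcal/mol by 0.1 kcal/mol: inside the margin.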